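Let us put on the board what the forecaster could see: the two drawn molecules, the list of bonds that change, the method and the medium. It saw no computed length, no energy, no charge. We start from the same drawings. To fix the names, partner A is `N#CC[N:5]=[N+:4]=[N-:6]`, which bears N4, N5 and N6, and partner B is `C[C:9]#[C:1]C#N`, which bears C1 and C9. In partner A the three nitrogens stand in a row, with N5 carrying the cyanomethyl group and N6 at the open end. In partner B the triple bond joins C9, which carries a methyl group, to C1, which carries a cyano group. The product `C[c:9]1[c:1](C#N)[n:6][n:4][n:5]1CC#N` is a five-membered ring. N5-C9 forms and N6-C1 forms, and that closes the ring.

Now the reasoning from the structures alone. The forecaster reasoned that the cyano group on the alkyne should make it the better acceptor, while the cyano group near N5 should make the azide a weaker donor. It reasoned that the two effects would partly cancel, so the barrier should come out somewhat below that of a plain azide with a plain alkyne. For the lengths, the forecaster mistook N6 for the more nucleophilic end of the dipole, which in an azide is the substituted nitrogen, N5. It reasoned, also mistakenly, that C1 should have the enhanced coefficient in the acceptor orbital, though the cyano group in fact puts that on the far carbon, C9; on these premises the N6-C1 contact was expected to be the shorter of the two. Following its mistake about the azide, the forecaster took N5 for the less nucleophilic nitrogen, and it judged that the methyl group would feed some density to C9, so N5-C9 was expected to be the longer contact. The forecaster argued that both contacts would still be stretched beyond their product lengths while charge reorganisation would already be under way, so it expected a central transition state.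

We turn to the optimised saddle point, where the reacting atoms form a ring of five atoms. On the side of the substituted nitrogen it has N5-C9 measuring 2.12 Å at the transition state. The forecast of 2.30 Å for N5-C9 is 0.18 Å longer than the calculated value. On the other side of the ring we find N6-C1 measuring 2.26 Å. For this second contact, the forecast of 2.15 Å for N6-C1 is 0.11 Å shorter than the calculated value and counts as a hit. But the guess that N6-C1 would be the shorter of the two contacts does not hold: N5-C9 is the shorter.

Next we need an energy, and a convention for it: barriers are counted from the complex of the two partners; unless something else is named they are given in electronic energy, in the gas phase, at PBE0-D3(BJ)/def2-TZVP//B3LYP-D3(BJ)/def2-SVP. The climb to the saddle point comes out as a barrier of 24.4 kcal/mol in electronic energy above the complex of the two partners at PBE0-D3(BJ)/def2-TZVP//B3LYP-D3(BJ)/def2-SVP in the gas phase. On the height, then: the blind forecast of 19.0 kcal/mol for the barrier in electronic energy above the complex of the two partners at PBE0-D3(BJ)/def2-TZVP//B3LYP-D3(BJ)/def2-SVP in the gas phase lies 5.4 kcal/mol under the calculated value.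

What remains is how far the bonding has come at that point. A word on definitions: charges are IAO charges and bond orders are Wiberg bond orders in the IAO basis, at B3LYP-D3(BJ)/def2-SVP. In the calculation, N5-C9 has covered 24% of the way to its product bond order at the transition state, and N6-C1 has covered 20% of the way to its product bond order. On average the two forming bonds stand at 22% of their change in bond order. As to where on the path the saddle point lies, the blind forecast that the transition state would be central does not hold: this is an early transition state.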